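Start with what you can read off the drawing, `COC(=O)[c:2]1[n:8][n:7][n:3](C(C)(C)C)[n:5]1>>COC(=O)[C:2]#[N+:5][N-:3]C(C)(C)C.[N:8]#[N:7]`: the ester group sits on C2, the tert-butyl group sits on N3, and N5 lies between those two atoms in the ring. What has to happen? C2-N8 breaks and N3-N7 breaks. N7 and N8 leave as `N#N`, while C2, N5 and N3 remain as the open chain of `COC(=O)C#[N+][N-]C(C)(C)C`. The step drawn here, read from left to right, is a loss of dinitrogen from a 2,5-disubstituted tetrazole to a nitrile imine.

What would you guess from the structures alone? The forecaster reasoned that the step has to pay for the ring's lost stabilization and for stretching two bonds at once. The ester group should ease the climb a little. The tert-butyl group should have a small net effect. As for the overall energy, the forecaster judged that the lost ring stabilization should outweigh the gain from forming dinitrogen. The step should therefore be uphill in electronic energy.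

Now you need a convention. Barriers are counted from the reactant at its lowest located minimum; unless something else is named they are given in electronic energy, in the gas phase, at ωB97M-V/def2-TZVP//B3LYP-D3(BJ)/def2-SVP. For this saddle point, the calculation gives a barrier in electronic energy above the reactant at its lowest located minimum at ωB97M-V/def2-TZVP//B3LYP-D3(BJ)/def2-SVP in the gas phase that comes to 48.8 kcal/mol. The blind forecast of 40.0 kcal/mol for the barrier in electronic energy above the reactant at its lowest located minimum at ωB97M-V/def2-TZVP//B3LYP-D3(BJ)/def2-SVP in the gas phase was 8.8 kcal/mol too low.

What happens when you change the kind of energy? Take the vibrations at their zero point and you have a barrier in electronic energy with zero-point energy above the reactant at its lowest located minimum at ωB97M-V/def2-TZVP//B3LYP-D3(BJ)/def2-SVP in the gas phase that comes to 44.7 kcal/mol.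

The enthalpy of activation is the enthalpy of the saddle point minus that of the reactant. Here you find a barrier in enthalpy above the reactant at its lowest located minimum at ωB97M-V/def2-TZVP//B3LYP-D3(BJ)/def2-SVP in the gas phase that comes to 45.6 kcal/mol.

Next comes a barrier in free energy (harmonic, 1 atm) above the reactant at its lowest located minimum at ωB97M-V/def2-TZVP//B3LYP-D3(BJ)/def2-SVP in the gas phase that comes to 43.4 kcal/mol. Now treat the low modes after Grimme, and you arrive at a barrier in free energy (low modes after Grimme, 1 atm) above the reactant at its lowest located minimum at ωB97M-V/def2-TZVP//B3LYP-D3(BJ)/def2-SVP in the gas phase that comes to 43.7 kcal/mol. And the standard state? The other choice gives you a barrier in free energy (low modes after Grimme, 1 M) above the reactant at its lowest located minimum at ωB97M-V/def2-TZVP//B3LYP-D3(BJ)/def2-SVP in the gas phase that comes to 43.7 kcal/mol.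

Keep the geometries now and swap the method. On the geometries optimised at B3LYP-D3(BJ)/def2-SVP, the saddle point's and those of the minima on both sides, the barrier in electronic energy above the reactant at its lowest located minimum in the gas phase comes to 40.6 kcal/mol at B3LYP-D3(BJ)/def2-SVP, 39.9 kcal/mol at B3LYP/6-31G(d), 47.8 kcal/mol at M06-2X/def2-TZVP, 47.1 kcal/mol at PBE0-D3(BJ)/def2-TZVP and 48.8 kcal/mol at ωB97M-V/def2-TZVP.

Where does the step lead? The two ends of the path show a reaction energy in electronic energy between the minima at the two ends of the path at ωB97M-V/def2-TZVP//B3LYP-D3(BJ)/def2-SVP in the gas phase that comes to 21.2 kcal/mol. The separated molecules show a reaction energy in electronic energy between the separate, relaxed molecules of the two sides at ωB97M-V/def2-TZVP//B3LYP-D3(BJ)/def2-SVP in the gas phase that comes to 23.5 kcal/mol. The blind forecast of 10.0 kcal/mol for the reaction energy in electronic energy between the separate, relaxed molecules of the two sides at ωB97M-V/def2-TZVP//B3LYP-D3(BJ)/def2-SVP in the gas phase was 13.5 kcal/mol too low.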